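`[H]/[N:4]=[C:5](/C)[C@H:6](C)[CH:3]=O`

C5-C3 and C6-N4 are the bonds to be made and C6-C3 is the bond to be broken in `[H]/[N:4]=[C:5](/C)[C@H:6](C)[CH:3]=O>>C[C@@:5]1([CH:3]=O)[NH:4][C@@H:6]1C`. A class here gathers steps in which the same bonds change; in this step a carbon-carbon bond forms, a carbon-nitrogen bond forms, a carbon-carbon bond breaks and a carbon-nitrogen double bond becomes a single bond; its fellow members are steps that start from one molecule, from a public data set, recomputed here. For the class it counts which bonds change and which of them share an atom, nothing else in the molecule; no member has more than 10 non-hydrogen atoms.

The reactant is an open-chain imine that also carries an aldehyde. N4 bears one hydrogen and is doubly bonded to C5. C5 carries a methyl group and is joined to C6, which bears a hydrogen, a methyl group and C3. C3 is the aldehyde carbon, with its own hydrogen and a doubly bonded oxygen. C6 is the one stereocentre of the reactant. In the step, C6-C3 breaks and C5-C3 forms, and the formyl group passes from C6 to the neighbouring carbon C5. C6-N4 forms in the same step, and C5-N4 drops to a single bond. The product is an aziridine, with a new three-membered ring made up of N4, C5 and C6. In that ring, N4 bears its hydrogen, C5 bears the methyl group and the formyl group, and C6 bears a hydrogen and a methyl group. C5 is now a quaternary carbon, and the product has two stereocentres, C5 and C6.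

Gas phase, electronic energies, barriers from the minimum at the reactant end of the path; the geometries come from B3LYP-D3(BJ)/def2-SVP. This step's barrier is 93.2 kcal/mol at B3LYP-D3(BJ)/def2-SVP and 91.3 kcal/mol at ωB97M-V/def2-TZVP: it moves by -1.9 kcal/mol. That move has a median of -0.3 kcal/mol in its class (101 steps computed alike) and runs from -3.8 kcal/mol to +4.2 kcal/mol in eight of ten: this step lies inside that span. A small median move, -0.3 kcal/mol: the allowance is what to mind; what carries over to a next step computed alike is the barrier at B3LYP-D3(BJ)/def2-SVP plus the class's median, with an allowance of 4.5 kcal/mol, as an estimate of the barrier at ωB97M-V/def2-TZVP: it held in eight of ten or more of these steps. If nothing is added, this step's barrier at B3LYP-D3(BJ)/def2-SVP is 1.9 kcal/mol off the one at ωB97M-V/def2-TZVP; the class's median added gives a sum of 92.9 kcal/mol, 1.6 kcal/mol away: within the allowance. This step belongs to the 101 steps counted.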